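I start at the reactant end of the path, where the two partners stand as separate molecules and every bond is as drawn on the left of this scheme: `N#Cc1ccc([C:2]#[N+:8][S-:5])cc1.CS[CH:1]=[CH2:3]>>CS[C@@H:1]1[C:2](c2ccc(C#N)cc2)=[N:8][S:5][CH2:3]1`. As drawn, from left to right, this step is a 1,3-dipolar cycloaddition of a nitrile sulfide to an alkene.

Read the left side the way you would read any substrate. One partner is a benzene ring with a cyano group at one position and a short chain of three atoms at the opposite position. C2 is attached to the ring, C2 is triply bonded to N8, and N8 carries S5. The drawing puts a formal plus charge on N8 and a formal minus charge on S5. The other partner is an alkene. C1 carries a hydrogen and a sulfur with a methyl group on it, and C3 is the methylene end of the double bond.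

Now the right side. C1 and C2 are joined, S5 and C3 are joined, and N8 stays between C2 and S5. Two bonds form, C2-C1 and S5-C3. C1-C3 drops to a single bond, and C2-N8 is drawn as a double bond on this side. The benzene ring stays attached to C2, and C1 keeps its sulfur and methyl group. The product as drawn carries a new five-membered ring with one sulfur, one nitrogen and three carbons.

What remains open is how the path runs between these two drawings, and the numbers for that need two conventions. On energy, the level is B3LYP-D3(BJ)/def2-SVP in the gas phase and the energies are given in electronic energy, unless something else is named; a barrier is counted from the complex of the two partners. On bonds, the charges are IAO charges and the bond orders are of Wiberg's kind, in the IAO basis.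

Where on this path does the transition state lie? The transition state comes at 41% of the stretch of the path in which the bonds change. Judged by how far the bond changes have come, the transition state is early. The atoms to watch there are C2 with C1 and S5 with C3: at 41% of the stretch of the path in which the bonds change the electronic energy at B3LYP-D3(BJ)/def2-SVP in the gas phase is 15.0 kcal/mol above the complex of the two partners, with C2-C1 at 2.29 Å (bond order 0.28), S5-C3 at 2.66 Å (0.29).

How high is the climb for this pair of molecules? The calculation gives a barrier of 15.0 kcal/mol in electronic energy above the complex of the two partners at B3LYP-D3(BJ)/def2-SVP in the gas phase. Beside that figure stands a barrier of 17.5 kcal/mol in electronic energy above the complex of the two partners at ωB97M-V/def2-TZVP//B3LYP-D3(BJ)/def2-SVP in the gas phase. Along the path the bonds change in one stage.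

Beyond the barrier, look again at C2 with C1 and at S5 with C3: at 98% of the stretch of the path in which the bonds change the electronic energy at B3LYP-D3(BJ)/def2-SVP in the gas phase is 23.8 kcal/mol below the complex of the two partners, with C2-C1 at 1.60 Å (bond order 0.95), S5-C3 at 2.09 Å (0.89). The point at 98% of that stretch is not the path's end: its energy stands 12.4 kcal/mol above the minimum at the product end of the path. The calculation sets the whole step at a reaction energy of -36.2 kcal/mol in electronic energy between the minima at the two ends of the path at B3LYP-D3(BJ)/def2-SVP in the gas phase. B3LYP-D3(BJ)/def2-SVP puts this step's reaction energy too high: on the same geometries ωB97M-V/def2-TZVP gives -45.5 kcal/mol.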